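`[CoH:1]<-1(<-[P:3](C)(c2ccccc2)C)(<-[CH2:5]=[CH:4]1CNC(=S)N/N=C1/c2c(NC1=O)ccc(OC(F)(F)F)c2)(<-[C-]#[O+])<-[C-]#[O+]`

The organic partner is an allyl thiosemicarbazone of a trifluoromethoxy isatin, and it sits side-on on Co1 through its terminal alkene, C4-C5. The cobalt hydride alkene complex turns into a cobalt alkyl complex: `[CoH:1]<-1(<-[P:3](C)(c2ccccc2)C)(<-[CH2:5]=[CH:4]1CNC(=S)N/N=C1/c2c(NC1=O)ccc(OC(F)(F)F)c2)(<-[C-]#[O+])<-[C-]#[O+]>>[Co:1](<-[P:3](c1ccccc1)(C)C)(<-[C-]#[O+])([C@H:4](CNC(N/N=C1/c2cc(OC(F)(F)F)ccc2NC1=O)=S)[CH3:5])<-[C-]#[O+]`. What happens here is a hydride shift from cobalt to the end carbon of a bound alkene. Reading the drawing, H1 sits on Co1 in the start, and C5 ends as a methyl group while C4 remains on the metal as the alkyl carbon. At the start Co1 holds dimethylphenylphosphine and two carbon monoxide ligands. C4 also carries the chain that ends in the thiourea, the hydrazone and the isatin lactam, and these groups take no part in the moving atoms. OrbMol v2 (a neural network potential) supplied both energies and geometries; OrbMol v2 approximates ωB97M-V/def2-TZVPD, and a small network taught at that level on like steps corrected geometries and energies alike.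

The drawing leaves several matters open. Which ligand stands beside H1 on Co1, and does it keep that place? On Co1, P3 starts beside H1, and at the end it still stands beside H1. How does the alkene lie against the bond it must reach? The alkene starts turned across the bond from Co1 to H1 and has not fully lined up at the transition state. Does the new methyl group part from the metal at the end? The drawing omits it, but at the end H1 and C5 are still held by Co1, an agostic contact. Which spin state and which ligand arrangements enter the treatment? All three points were calculated with paired spins, as a singlet. One arrangement of the ligands was computed. What of the thiourea and the lactam? No other reactive group of the molecule was tested.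

The shape comes next, taken at the three points. C5-H1 forms, and Co1-H1 and Co1-C5 pass into an agostic contact. For the moving hydrogen, the bond to the metal comes first. Co1-H1 moves from 1.47 Å in the starting form to 1.49 Å at the top of the barrier and to 1.76 Å in the final form. The carbon that receives it follows. Co1-C5 stands at 2.07 Å at the top of the barrier, against 2.05 Å in the starting form and 2.21 Å in the final form. At the top of the barrier C5-H1 is 1.61 Å, in the final form 1.16 Å. The carbon that stays on the metal and the link between the alkene carbons complete the lengths. Co1-C4 is 2.03 Å at the top of the barrier and 1.96 Å in the final form. At the top of the barrier C4-C5 reads 1.42 Å; it is 1.40 Å in the starting form and 1.50 Å in the final form. Two angles describe the atoms around the moving hydrogen at the saddle point: the angle C4-Co1-H1 measures 82° at the top of the barrier, and the angle Co1-H1-C5 measures 84° at the top of the barrier.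

The energies come last. Counting starts at the first minimum, in gas-phase electronic energy. The hydride crosses a 12.3 kcal/mol barrier. The barrier belongs to one starting conformer. The end lies 2.0 kcal/mol above the start, and the profile gives 10.3 kcal/mol for the reverse step. Electronic energies contain no zero-point energy, while a hydrogen moves in this step. This is one step of the cycle, from a complex taken as already formed. The drawing fixed which carbon ends on cobalt, and the calculation did not choose it.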